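On the left of `C[C:1]#[N+:4][CH2-:5].FC(F)(F)[C:8]1=[CH:2]CCCC1>>C[C:1]1=[N:4][CH2:5][C@:8]2(C(F)(F)F)CCCC[C@H:2]12`, C1 carries a methyl group and is bonded to N4, which bears the formal positive charge. N4 is bonded in turn to C5, a methylene end with the formal negative charge. In the second molecule, C8 carries the trifluoromethyl group and is doubly bonded to C2, which carries one hydrogen, and both alkene carbons belong to a six-membered ring. The chain C1, N4, C5 has two ends, and each end meets one alkene carbon: C1 meets the carbon with the hydrogen, and C5 meets the carbon with the trifluoromethyl group. Two bonds form, C1-C2 and C5-C8, and C2-C8 drops to a single bond. The product holds a five-membered ring with a carbon-nitrogen double bond, fused to the six-membered ring; the methyl group stays on C1, and the trifluoromethyl group stays on C8, one of the two fusion carbons.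

As drawn, from left to right, this step is a 1,3-dipolar cycloaddition of a nitrile ylide to an alkene.

How high is the barrier to this step, how much energy does the step release, and how far do these numbers differ from level to level? The saddle point and the minima on both sides were optimised at B3LYP-D3(BJ)/def2-SVP in the gas phase, and each remaining level is a single-point calculation on those structures. What follows is electronic energy at B3LYP-D3(BJ)/def2-SVP in the gas phase, with each barrier counted from the separated molecules, wherever nothing else is named. The calculation gives the step a barrier of 3.2 kcal/mol at B3LYP-D3(BJ)/def2-SVP in the gas phase, in electronic energy, above the separated molecules. For the overall change, the step has a reaction energy of -69.7 kcal/mol at B3LYP-D3(BJ)/def2-SVP in the gas phase, in electronic energy, between the separate, relaxed molecules of the two sides.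

What does B3LYP/6-31G(d) assign to the same saddle point? The answer is a barrier of 11.1 kcal/mol at B3LYP/6-31G(d)//B3LYP-D3(BJ)/def2-SVP in the gas phase, in electronic energy, above the separated molecules. The two sides of the reaction are then separated by a reaction energy of -62.0 kcal/mol at B3LYP/6-31G(d)//B3LYP-D3(BJ)/def2-SVP in the gas phase, in electronic energy, between the separate, relaxed molecules of the two sides. Set against B3LYP-D3(BJ)/def2-SVP, B3LYP/6-31G(d)//B3LYP-D3(BJ)/def2-SVP raises the barrier, counted from the separated molecules, by 7.9 kcal/mol; both barriers are in electronic energy in the gas phase.

What barrier does PBE0-D3(BJ)/def2-TZVP assign to this saddle point? The step there has a barrier of 5.0 kcal/mol at PBE0-D3(BJ)/def2-TZVP//B3LYP-D3(BJ)/def2-SVP in the gas phase, in electronic energy, above the separated molecules. Its overall change comes out as a reaction energy of -74.7 kcal/mol at PBE0-D3(BJ)/def2-TZVP//B3LYP-D3(BJ)/def2-SVP in the gas phase, in electronic energy, between the separate, relaxed molecules of the two sides. Set against B3LYP-D3(BJ)/def2-SVP, PBE0-D3(BJ)/def2-TZVP//B3LYP-D3(BJ)/def2-SVP raises the barrier, counted from the separated molecules, by 1.8 kcal/mol; both barriers are in electronic energy in the gas phase.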